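Two bonds are at stake in `Br[C:7](=[CH2:9])[CH2:6][N:5]=[N+:8]=[N-:3]>>Br[C:7]([CH2:9][N:3]=[N+:8]=[N-:5])=[CH2:6]`: N3-C9 has to form and N5-C6 has to break. Take nothing on trust and read the labels one at a time. On the left, C6 is a methylene carbon bonded to N5, and N5 opens a chain of three nitrogens, N5, N8 and N3. C7 carries the bromine and stands between C6 and C9, and C7-C9 is the double bond, with C9 as its methylene end. On the right, the same three nitrogens hang from C9 through N3, and N5 stands at the free end of the chain. The double bond has moved as well: C7-C9 drops to a single bond and C6-C7 rises to a double bond. The bromine stays on C7 on both sides, and N8 stays the middle atom of the chain. Strip the labels, and the left side reads `C=C(Br)CN=[N+]=[N-]` while the right side reads `C=C(Br)CN=[N+]=[N-]`.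

The step drawn here, read from left to right, is a [3,3]-sigmatropic shift of an allylic azide (Winstein rearrangement). The molecules on the two sides of this step are the same, though atoms have changed places: the step is degenerate.

Now to the path, walked from the reactant end, and two conventions come with it. The level is B3LYP-D3(BJ)/def2-SVP in the gas phase, the energies are given in electronic energy and a barrier is counted from the minimum at the reactant end of the path, unless something else is named. Bond orders are Wiberg bond orders in the IAO basis. The path runs in one stage.

How far apart are N3 and C9 near the start of the stretch in which the bonds change, and what does N5-C6 show there? The point at 1% of the stretch of the path in which the bonds change has an electronic energy at B3LYP-D3(BJ)/def2-SVP in the gas phase of 8.7 kcal/mol above the minimum at the reactant end of the path, with 2.67 Å for N3-C9 (bond order 0.04), 1.52 Å for N5-C6 (0.89).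

The summit is the next thing to test. Where does the transition state lie on that stretch? The transition state comes at 50% of the stretch of the path in which the bonds change. And how far have N3-C9 and N5-C6 gone in their change of bond order at that spot? At the transition state the two forming and breaking bonds stand, on average, at 50% of their change in bond order; under 40% counts as early and over 60% as late, so it is central; the per cent of the stretch measures something else, the place on the way. How high does the climb go? The computed answer is a 26.7 kcal/mol barrier at B3LYP-D3(BJ)/def2-SVP in the gas phase, in electronic energy, above the minimum at the reactant end of the path. Beside it stands a 28.3 kcal/mol barrier at ωB97M-V/def2-TZVP//B3LYP-D3(BJ)/def2-SVP in the gas phase, in electronic energy, above the minimum at the reactant end of the path.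

Now the other side of the summit: what do N3-C9 and N5-C6 show near the close of the stretch? The point at 99% of the stretch of the path in which the bonds change has an electronic energy at B3LYP-D3(BJ)/def2-SVP in the gas phase of 8.7 kcal/mol above the minimum at the reactant end of the path, with 1.52 Å for N3-C9 (bond order 0.89), 2.67 Å for N5-C6 (0.04). The path goes on beyond the point at 99% of that stretch: the energy there is still 8.7 kcal/mol above the minimum at the product end of the path. The calculation gives a 0.0 kcal/mol reaction energy at B3LYP-D3(BJ)/def2-SVP in the gas phase, in electronic energy, between the minima at the two ends of the path.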